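What happens to the bonds in this molecule when its boron changes carbon, and what should I allow for on the barrier of a step like this one?

Start with the groups on the reacting atoms, as they stand in the drawing: `C/[CH:3]=[CH:4]/[CH2:7][B:2](C)C>>C[C@H:3]([CH:4]=[CH2:7])[B:2](C)C`. The step drawn here, read from left to right, is a 1,3-borotropic shift of an allylboron compound.

Take the left side atom by atom. The boron, B2, carries two methyl groups, and its third bond goes to C7, a methylene carbon with two hydrogens. C7 is joined to C4, and C4 is joined by a double bond to C3. C4 and C3 each carry one hydrogen. C3 also carries a methyl group. The double bond is drawn trans: the methyl group on C3 and the carbon C7 on C4 lie on opposite sides of it. The three-carbon chain C7, C4, C3 therefore has boron at one end and a methyl group at the other.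

Now the right side. At boron, B2-C7 breaks and a new bond, B2-C3, forms, so boron has passed from one end of the chain to the other. Within the chain the double bond changes place: C4-C3 drops to a single bond and C7-C4 rises to a double bond. C7 is now a terminal methylene end with its two hydrogens. C3 now bears boron, a methyl group, a hydrogen and C4, four different groups, and the drawing gives this new stereocentre one definite configuration. The two methyl groups on boron stay where they are. Boron is bonded to three carbons on both sides of the arrow.

Geometries from B3LYP-D3(BJ)/def2-SVP; on them electronic energies in the gas phase, barriers from the reactant at its lowest located minimum. -1.5 kcal/mol: by so much this step's barrier moves from B3LYP/def2-SVP, 16.8 kcal/mol, to B3LYP-D3(BJ)/def2-SVP, 15.3 kcal/mol. Over 49 steps of the class, computed alike, that change has a median of -2.5 kcal/mol; its middle eight tenths run from -3.0 kcal/mol to -1.6 kcal/mol: this step lies over the upper end of that span. What to allow for on a next step of this class computed alike: 0.9 kcal/mol around the barrier at B3LYP/def2-SVP with the class's median added, as in eight of ten or more of these steps. For this step the sum did not come within the allowance: 14.3 kcal/mol, 1.0 kcal/mol from its barrier at B3LYP-D3(BJ)/def2-SVP; taken as it is, the barrier at B3LYP/def2-SVP misses that at B3LYP-D3(BJ)/def2-SVP by 1.5 kcal/mol; this step is one of the 49 steps counted.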